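Start with what sits on the reacting carbons. The diene `[CH2:8]=[CH:7][C:1](=[CH2:3])C` carries a methyl group on C1, an inner carbon, and both of its ends, C3 and C8, are plain methylene groups. The partner `CC(=O)/[CH:6]=[CH:5]/Cl` has an acetyl group on C6 and a chlorine on C5, on opposite sides of the double bond. In the product `CC(=O)[C@H:6]1[CH2:3][C:1](C)=[CH:7][CH2:8][C@@H:5]1Cl` those six carbons make up a cyclohexene ring. C8-C5 forms and C3-C6 forms. C8-C7, C1-C3 and C5-C6 each drop to a single bond, and C7-C1 rises to a double bond. The reacting atoms form a ring of six atoms at the transition state, which is the endo one with the acetyl carbonyl group s-cis to the C5-C6 double bond.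

How high would the climb be, judged from the drawings alone? The forecaster reasoned that the acetyl group makes the chloro enone a good partner for a diene bearing a methyl group. It thought that a pairing of this kind should give a barrier in the usual range for such ring closures. The chlorine was expected to push that value up slightly. For the energy released, the forecaster argued that two pi bonds are traded for two sigma bonds, so the step should give off a good deal of energy. It expected the acetyl and chloro groups to take a little away from that gain through lost conjugation.

Before any value, the convention: barriers are counted from the separated molecules; unless something else is named they are given in electronic energy, in the gas phase, at ωB97M-V/def2-TZVP//B3LYP-D3(BJ)/def2-SVP. For this saddle point the calculation gives a 16.8 kcal/mol barrier in electronic energy above the separated molecules at ωB97M-V/def2-TZVP//B3LYP-D3(BJ)/def2-SVP in the gas phase. The blind forecast of 19.0 kcal/mol for the barrier in electronic energy above the separated molecules at ωB97M-V/def2-TZVP//B3LYP-D3(BJ)/def2-SVP in the gas phase lies 2.2 kcal/mol over the calculated value. The product side comes out with a -49.0 kcal/mol reaction energy in electronic energy between the separate, relaxed molecules of the two sides at ωB97M-V/def2-TZVP//B3LYP-D3(BJ)/def2-SVP in the gas phase. On that quantity, the blind forecast of -36.0 kcal/mol for the reaction energy in electronic energy between the separate, relaxed molecules of the two sides at ωB97M-V/def2-TZVP//B3LYP-D3(BJ)/def2-SVP in the gas phase lies 13.0 kcal/mol over the calculated value.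

The same saddle point can be quoted with other numbers as well. Side by side, keeping the structures of the saddle point and of the minima on both sides as B3LYP-D3(BJ)/def2-SVP gave them, the barrier in electronic energy above the separated molecules in the gas phase is 9.9 kcal/mol at B3LYP-D3(BJ)/def2-SVP, 9.5 kcal/mol at B3LYP-D3(BJ)/6-31G(d), 14.1 kcal/mol at B3LYP-D3(BJ)/def2-TZVP, 16.2 kcal/mol at ωB97X-D/6-311+G(d,p) and 16.8 kcal/mol at ωB97M-V/def2-TZVP. Taken against the level of the geometry, going from B3LYP-D3(BJ)/def2-SVP to B3LYP-D3(BJ)/6-31G(d)//B3LYP-D3(BJ)/def2-SVP, in electronic energy in the gas phase, moves the barrier, counted from the separated molecules, by 0.5 kcal/mol, which counts as about the same. With the other basis set on the same functional, going from B3LYP-D3(BJ)/def2-SVP to B3LYP-D3(BJ)/def2-TZVP//B3LYP-D3(BJ)/def2-SVP, in electronic energy in the gas phase, raises the barrier, counted from the separated molecules, by 4.2 kcal/mol. With another functional, going from B3LYP-D3(BJ)/def2-SVP to ωB97X-D/6-311+G(d,p)//B3LYP-D3(BJ)/def2-SVP, in electronic energy in the gas phase, raises the barrier, counted from the separated molecules, by 6.3 kcal/mol.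

Then the medium. For toluene, going from the gas phase to a conductor-like polarizable continuum model of toluene at B3LYP-D3(BJ)/def2-SVP, in electronic energy, moves the barrier, counted from the separated molecules, by 0.3 kcal/mol, which counts as about the same, and going from the gas phase to the SMD (solvation model based on density) continuum model of toluene at B3LYP-D3(BJ)/def2-SVP, in electronic energy, moves the barrier, counted from the separated molecules, by 0.6 kcal/mol, which counts as about the same. For acetonitrile, going from the gas phase to a conductor-like polarizable continuum model of acetonitrile at B3LYP-D3(BJ)/def2-SVP, in electronic energy, moves the barrier, counted from the separated molecules, by 0.6 kcal/mol, which counts as about the same, and going from the gas phase to the SMD (solvation model based on density) continuum model of acetonitrile at B3LYP-D3(BJ)/def2-SVP, in electronic energy, moves the barrier, counted from the separated molecules, by 0.4 kcal/mol, which counts as about the same.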